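Five atoms make up the ring in which the bonds change, and the reaction as drawn labels them: `CC(=O)[C:7]#[N+:5][N-:4]C.CC[C:1](C)=[CH2:3]>>CC[C@:1]1(C)[C:7](C(C)=O)=[N:5][N:4](C)[CH2:3]1`. As drawn, from left to right, this step is a 1,3-dipolar cycloaddition of a nitrile imine to an alkene. Two bonds form, C7-C1 and N4-C3, and they close the five-membered ring of the product. C1-C3 drops to a single bond, and C7-N5 drops from a triple to a double bond. C1 carries a methyl and an ethyl group in both the alkene and the product, C7 carries the acetyl group, and N4 carries a methyl group.

How high is the saddle point between these two ends? The same saddle point can be quoted in several kinds of energy, so which number is meant by the barrier? Which kinds move it, in which direction, and by how much?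

One convention has to come before any number: the level is ωB97M-V/def2-TZVP//B3LYP-D3(BJ)/def2-SVP in the gas phase and the energies are given in electronic energy, unless something else is named; a barrier is counted from the separated molecules. On that footing the saddle point stands at a 10.1 kcal/mol barrier at ωB97M-V/def2-TZVP//B3LYP-D3(BJ)/def2-SVP in the gas phase, in electronic energy, above the separated molecules. Zero-point energy comes next, with an 11.1 kcal/mol barrier at ωB97M-V/def2-TZVP//B3LYP-D3(BJ)/def2-SVP in the gas phase, in electronic energy with zero-point energy, above the separated molecules. At B3LYP-D3(BJ)/def2-SVP in the gas phase, electronic energy with zero-point energy in place of electronic energy moves the barrier, counted from the separated molecules, by 1.0 kcal/mol, which counts as about the same. Enthalpy brings a 10.7 kcal/mol barrier at ωB97M-V/def2-TZVP//B3LYP-D3(BJ)/def2-SVP in the gas phase, in enthalpy, above the separated molecules.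

The next kind is free energy, where the calculation places the saddle point at a 24.3 kcal/mol barrier at ωB97M-V/def2-TZVP//B3LYP-D3(BJ)/def2-SVP in the gas phase, in free energy (harmonic, 1 atm), above the separated molecules. At B3LYP-D3(BJ)/def2-SVP in the gas phase, free energy (harmonic, 1 atm) in place of electronic energy raises the barrier, counted from the separated molecules, by 14.2 kcal/mol. With the low modes treated after Grimme, the figure is a 24.6 kcal/mol barrier at ωB97M-V/def2-TZVP//B3LYP-D3(BJ)/def2-SVP in the gas phase, in free energy (low modes after Grimme, 1 atm), above the separated molecules.

The standard state is the reference concentration or pressure to which a free energy is referred, and for dissolved species that reference is a fixed concentration. On the molar standard state, the harmonic treatment stands at a 22.4 kcal/mol barrier at ωB97M-V/def2-TZVP//B3LYP-D3(BJ)/def2-SVP in the gas phase, in free energy (harmonic, 1 M), above the separated molecules. The treatment after Grimme stands at a 22.7 kcal/mol barrier at ωB97M-V/def2-TZVP//B3LYP-D3(BJ)/def2-SVP in the gas phase, in free energy (low modes after Grimme, 1 M), above the separated molecules.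

The step ends with a -67.5 kcal/mol reaction energy at ωB97M-V/def2-TZVP//B3LYP-D3(BJ)/def2-SVP in the gas phase, in electronic energy, between the minima at the two ends of the path. It also shows a -61.2 kcal/mol reaction energy at B3LYP-D3(BJ)/def2-SVP in the gas phase, in electronic energy, between the minima at the two ends of the path.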